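What can be read off the drawing before any energy is asked for? The azide `C=CC[N:7]=[N+:9]=[N-:5]` carries an allyl group on N7, while N5 is its free end and N9 sits between the two. In the enal `C/[CH:8]=[CH:3]/C=O`, C8 bears the methyl group and C3 stands next to the aldehyde group. The product `C=CC[N:7]1[N:9]=[N:5][C@@H:8](C)[C@@H:3]1C=O` contains a ring of five atoms. N7-C3 forms and N5-C8 forms, and C3-C8 and N7-N9 each drop to a single bond. The path asked about is the one in which the aldehyde's carbonyl group is s-trans to the reacting C3-C8 double bond.

How high would one put the climb from the structures alone? The forecaster mistook the free end of the azide for the nucleophilic end, which is in fact the substituted nitrogen, N7, and reasoned that the methyl-bearing carbon would be the electrophilic end of the enal. It reasoned that the aldehyde group should ease the addition and that the methyl group should work slightly against this. The forecaster thought that azide additions to alkenes would be sluggish because the azide has to bend. For the reaction energy, the forecaster argued that two pi bonds would be traded for two sigma bonds, and it expected the lost conjugation of the enal to trim the gain.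

What has to be fixed before a number means anything? The convention: unless something else is named, an energy here is an electronic energy at ωB97M-V/def2-TZVP on geometries from B3LYP-D3(BJ)/def2-SVP in the gas phase, and a barrier is counted from the separated molecules. With that settled, the saddle point stands at a barrier in electronic energy above the separated molecules at ωB97M-V/def2-TZVP//B3LYP-D3(BJ)/def2-SVP in the gas phase that comes to 19.5 kcal/mol. On the height of the climb: the blind forecast of 23.0 kcal/mol for the barrier in electronic energy above the separated molecules at ωB97M-V/def2-TZVP//B3LYP-D3(BJ)/def2-SVP in the gas phase came out 3.5 kcal/mol too high. Across the whole step the calculation finds a -28.5 kcal/mol reaction energy in electronic energy between the separate, relaxed molecules of the two sides at ωB97M-V/def2-TZVP//B3LYP-D3(BJ)/def2-SVP in the gas phase. The blind forecast of -20.0 kcal/mol for the reaction energy in electronic energy between the separate, relaxed molecules of the two sides at ωB97M-V/def2-TZVP//B3LYP-D3(BJ)/def2-SVP in the gas phase came out 8.5 kcal/mol too high.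

From where else can the same saddle point be counted? The two partners form a complex on the way in, and from there one obtains a barrier in electronic energy above the complex of the two partners at ωB97M-V/def2-TZVP//B3LYP-D3(BJ)/def2-SVP in the gas phase that comes to 23.1 kcal/mol. At the level of the geometries themselves, counted from the complex of the two partners the barrier in electronic energy at B3LYP-D3(BJ)/def2-SVP in the gas phase is 6.2 kcal/mol higher than counted from the separated molecules. Keep basis-set superposition in mind: with a double-zeta basis, partners that sit close use each other's basis functions, so the complex and the saddle point both come out a few kcal/mol too low relative to the separated molecules.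

What do other levels make of the same geometries? Set side by side, on the geometries optimised at B3LYP-D3(BJ)/def2-SVP, the saddle point's and those of the minima on both sides, the barrier in electronic energy above the separated molecules in the gas phase comes to 12.8 kcal/mol at B3LYP-D3(BJ)/def2-SVP, 21.0 kcal/mol at B3LYP/6-31G(d), 16.6 kcal/mol at PBE0-D3(BJ)/def2-TZVP, 16.5 kcal/mol at ωB97X-D/def2-SVP and 19.5 kcal/mol at ωB97M-V/def2-TZVP.

And what does a surrounding medium do? For the polar medium, going from the gas phase to a conductor-like polarizable continuum model of acetonitrile at B3LYP-D3(BJ)/def2-SVP, in electronic energy, raises the barrier, counted from the separated molecules, by 2.1 kcal/mol, whereas going from the gas phase to the SMD (solvation model based on density) continuum model of acetonitrile at B3LYP-D3(BJ)/def2-SVP, in electronic energy, moves the barrier, counted from the separated molecules, by 0.8 kcal/mol, which counts as about the same. For the other medium, going from the gas phase to a conductor-like polarizable continuum model of toluene at B3LYP-D3(BJ)/def2-SVP, in electronic energy, raises the barrier, counted from the separated molecules, by 1.1 kcal/mol, and going from the gas phase to the SMD (solvation model based on density) continuum model of toluene at B3LYP-D3(BJ)/def2-SVP, in electronic energy, moves the barrier, counted from the separated molecules, by 0.0 kcal/mol, which counts as about the same.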